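The starting molecule is `CS[C:6](=[S:2])[O:11][C:3](C)([CH3:5])[CH2:8]CC#N`. Its central carbon, C3, carries O11, two methyl groups and a methylene carbon, C8, and a second methylene links C8 to the cyano group. O11 joins C3 to C6. C6 is double-bonded to S2 and also carries a methylthio group.

Which hydrogen can reach S2? Two kinds stand next to C3, and they open a fork. The methylene hydrogen path is drawn as `CS[C:6](=[S:2])[O:11][C:3](C)(C)[CH2:8]CC#N>>CS[C:6]([SH:2])=[O:11].C[C:3](C)=[CH:8]CC#N`. Here H8-C8 breaks, H8-S2 forms and C3-O11 breaks. The methyl hydrogen path is drawn as `CS[C:6](=[S:2])[O:11][C:3](C)(CCC#N)[CH3:5]>>CS[C:6]([SH:2])=[O:11].C[C:3](CCC#N)=[CH2:5]`. Here H5 sits on C5, a methyl carbon on C3: H5-C5 breaks, H5-S2 forms and C3-O11 breaks. On each path the reacting atoms form a ring of six atoms at the transition state. Both paths end in `CSC(=O)S` beside an alkene, `CC(C)=CCC#N` from the first and `C=C(C)CCC#N` from the second.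

What should the choice of hydrogen do to the barrier? From the structures one would expect transfer from C8 to give the alkene with more substituents. Transfer from a methyl carbon should give a terminal alkene. The forecaster reasoned that the alkyl substituent on C8 would stabilise the forming double bond. The forecaster argued that the chain on C8 would have to sit eclipsed with the two methyls on C3 at some cost. The forecaster thought that a methyl hydrogen could rotate into place at no such cost. The forecaster judged that the stabilisation would outweigh this cost. The forecaster expected that the methylene hydrogen path would have the lower barrier.

What follows is electronic energy at ωB97M-V/def2-TZVP on geometries from B3LYP-D3(BJ)/def2-SVP in the gas phase, with each barrier counted from the reactant at its lowest located minimum, wherever nothing else is named. The blind forecast that the methylene hydrogen path would have the lower barrier does not hold: the barrier in electronic energy above the reactant at its lowest located minimum at ωB97M-V/def2-TZVP//B3LYP-D3(BJ)/def2-SVP in the gas phase on the methyl hydrogen path, 34.7 kcal/mol, and that on the methylene hydrogen path, 33.9 kcal/mol, are about the same.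

How far has each bond come at the transition state? The charges are IAO charges and the bond orders are of Wiberg's kind, in the IAO basis, at B3LYP-D3(BJ)/def2-SVP. C3-O11 has covered 74% of the way to its product bond order at the transition state of the methylene hydrogen path. Beside it, H8-C8 has covered 32% of the way to its product bond order, and H8-S2 has covered 27% of the way to its product bond order. At the transition state of the methylene hydrogen path, C3-O11 is further along than H8-C8, and at the transition state of the methylene hydrogen path, H8-S2 is less advanced than C3-O11. Of the two bonds at H8, H8-C8 and H8-S2 are about equally far along at the transition state of the methylene hydrogen path.

The methyl hydrogen path comes next, with H5 in the place of H8. C3-O11 has covered 81% of the way to its product bond order at the transition state of the methyl hydrogen path, and H5-C5 has covered 34% of the way to its product bond order. For the bond to sulfur, H5-S2 has covered 28% of the way to its product bond order. C3-O11 is further along than H5-C5 at the transition state of the methyl hydrogen path, and at the transition state of the methyl hydrogen path, H5-S2 is less advanced than C3-O11. As for the place of the saddle point on each path, the transition state is central in both paths.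

What do the atoms of the transfer carry at that point? The optimised structure has H8 with a charge of 0.18 e at the transition state of the methylene hydrogen path, C8 with a charge of -0.25 e and S2 with a charge of -0.24 e. Its counterpart has H5 with a charge of 0.18 e at the transition state of the methyl hydrogen path, C5 with a charge of -0.39 e and S2 with a charge of -0.22 e.

How far apart do the barriers lie? The barrier in electronic energy above the reactant at its lowest located minimum at ωB97M-V/def2-TZVP//B3LYP-D3(BJ)/def2-SVP in the gas phase of the methylene hydrogen path and that of the methyl hydrogen path lie 0.8 kcal/mol apart, which counts as about the same. In the calculation, the methylene hydrogen path and the methyl hydrogen path lie too close to name a winner.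

Where do the two transition states part in the bond that breaks on both paths? The share of its change in bond order that C3-O11 has made at the transition state of the methylene hydrogen path, 74%, is smaller than that at the transition state of the methyl hydrogen path, 81%. For the atoms of that bond, the two paths are about the same in the charge on C3 and the charge on O11, all at the transition state.

And the far ends of the paths? The reaction energy in electronic energy between the separate, relaxed molecules of the two sides at ωB97M-V/def2-TZVP//B3LYP-D3(BJ)/def2-SVP in the gas phase on the methyl hydrogen path, 12.7 kcal/mol, and that on the methylene hydrogen path, 12.1 kcal/mol, are about the same. Back at the transition states, the barrier in electronic energy above the reactant at its lowest located minimum at B3LYP-D3(BJ)/def2-SVP in the gas phase on the methyl hydrogen path, 28.9 kcal/mol, and that on the methylene hydrogen path, 28.7 kcal/mol, are about the same.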